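On the reacting atoms of `CC(=O)[C:5]1=[CH:7][C:2](=O)[C@@H:8]1F`, the groups can be read directly from the drawing. C8 carries a fluorine and a hydrogen and is a stereocentre, drawn with one defined configuration. C5 carries an acetyl group, C7 carries a hydrogen, and C2 is a carbonyl carbon with its oxygen and no further substituent. The molecule as a whole is a ketone in a four-membered ring of carbon atoms, with one double bond in the ring and the acetyl group as a second ketone function attached to the ring. Within the ring, C5 and C7 are joined by the double bond, C2 lies between C7 and C8, and C8 closes the ring back to C5. The fluorine-bearing carbon is thus bonded to both the ring carbonyl carbon and the acetyl-bearing carbon.

In this step the ring opens: C2-C8 breaks. C2-C7 rises to a double bond, so C2 ends with two double bonds, one to C7 and one to its oxygen. C7-C5 drops to a single bond. C5-C8 rises to a double bond.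

The product `CC(=O)/[C:5]([CH:7]=[C:2]=O)=[CH:8]\F` is an open-chain ketene. Its ketene unit consists of C2, with its oxygen, and C7, which keeps its hydrogen. The former ring atoms form a chain running C2, C7, C5, C8, and the acetyl group stays on C5 as a branch. C8 keeps both the fluorine and its hydrogen, so the stereocentre of the reactant is gone and a stereogenic double bond stands in its place. As drawn, the fluorine and the acetyl group lie on the same side of that double bond, and the ketene arm lies on the opposite side.

As drawn, this reaction is an electrocyclic ring opening of a cyclobutenone to a vinylketene; a card of that class is counted over 30 such reactions that we have computed ourselves, each with a path that joins its two ends; all of them are computed here along the path that forms the new stereogenic double bond in the (Z) form, and start from a 4-fluorocyclobutenone with a group at position 3. Energies are electronic energies at ωB97M-V/def2-TZVP//B3LYP-D3(BJ)/def2-SVP in the gas phase; a barrier counts from the minimum at the reactant end of the path. From 24.6 kcal/mol to 38.5 kcal/mol run the middle eight tenths of the card's barriers; the median of all is 26.0 kcal/mol. The card's test on itself: each member is left out in turn and given the median of the others; the mean absolute error is 3.0 kcal/mol, and 77% of the estimates lie within two kcal/mol. Left out in its turn, this reaction is given 26.0 kcal/mol. Computed for this reaction itself, the barrier is 24.5 kcal/mol. Among the card's barriers this one lies at the lower edge of the span that holds eight of ten. The estimate came out 1.5 kcal/mol too high, a miss smaller than the card's mean error of 3.0 kcal/mol. At the saddle point, for C2-C8 the card's middle eight tenths run from 2.07 Å to 2.12 Å, the card's estimate is 2.10 Å, the calculated length 2.07 Å. The saddle point is central, judged by how far the bond changes have come.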